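How high is the barrier of this step, when one saddle point seems to come with so many numbers?

Start with the drawing: `CCOC(=O)[C:1]([S:9][CH2:6][CH:5]=[CH2:7])=[CH2:8]>>CCOC(=O)[C:1](=[S:9])[CH2:8][CH2:7][CH:5]=[CH2:6]`. On the left, C1 carries the ester group, S9 and a double bond to the methylene end C8. S9 also carries an allyl group: C6 sits on sulfur, C5 next to it, and C7 is the terminal carbon of its double bond.

As drawn, from left to right, this step is a Claisen-type [3,3]-sigmatropic rearrangement of an allyl vinyl or allyl aryl ether, sulfide or amine.

The bond C8-C7 forms and S9-C6 breaks. C1-S9 and C6-C5 each rise to a double bond, while C8-C1 and C5-C7 each drop to a single bond. At the saddle point the reacting atoms form a ring of six atoms, in a boat shape.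

What would one expect from the structures alone? The forecaster reasoned that sulfur would make the breaking bond long and soft. Cleavage at C6 should then be relatively easy. The forecaster thought the ester group on C1 would lower the barrier slightly by accepting electron density from sulfur. It expected the boat to pay a penalty from eclipsing along the forming bond, smaller than usual in so expanded a ring. For the overall change, the forecaster reasoned that trading a carbon-sulfur single bond and a carbon-carbon pi bond for a carbon-sulfur pi bond and a carbon-carbon sigma bond would be favourable. It expected the weak carbon-sulfur double bond to limit the gain. It thought conjugation of that new double bond with the ester would add some stabilisation.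

Now for the numbers. Unless something else is named, an energy here is an electronic energy at ωB97M-V/def2-TZVP on geometries from B3LYP-D3(BJ)/def2-SVP in the gas phase, and a barrier is counted from the reactant at its lowest located minimum.

The calculation gives the step a barrier of 31.9 kcal/mol in electronic energy above the reactant at its lowest located minimum at ωB97M-V/def2-TZVP//B3LYP-D3(BJ)/def2-SVP in the gas phase. Turning to the height of this saddle point, the blind forecast of 31.0 kcal/mol for the barrier in electronic energy above the reactant at its lowest located minimum at ωB97M-V/def2-TZVP//B3LYP-D3(BJ)/def2-SVP in the gas phase was 0.9 kcal/mol too low, which counts as a hit.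

That figure is a bare electronic energy. Zero-point energy is the vibrational energy that a molecule keeps even at absolute zero. With that term included, the step has a barrier of 31.4 kcal/mol in electronic energy with zero-point energy above the reactant at its lowest located minimum at ωB97M-V/def2-TZVP//B3LYP-D3(BJ)/def2-SVP in the gas phase. Enthalpy comes next, with a barrier of 31.0 kcal/mol in enthalpy above the reactant at its lowest located minimum at ωB97M-V/def2-TZVP//B3LYP-D3(BJ)/def2-SVP in the gas phase. Free energy brings a barrier of 32.1 kcal/mol in free energy (harmonic, 1 atm) above the reactant at its lowest located minimum at ωB97M-V/def2-TZVP//B3LYP-D3(BJ)/def2-SVP in the gas phase. A change of standard state brings a barrier of 32.1 kcal/mol in free energy (harmonic, 1 M) above the reactant at its lowest located minimum at ωB97M-V/def2-TZVP//B3LYP-D3(BJ)/def2-SVP in the gas phase. Another treatment of the low modes brings a barrier of 31.9 kcal/mol in free energy (low modes after Grimme, 1 atm) above the reactant at its lowest located minimum at ωB97M-V/def2-TZVP//B3LYP-D3(BJ)/def2-SVP in the gas phase. That treatment with the other standard state brings a barrier of 31.9 kcal/mol in free energy (low modes after Grimme, 1 M) above the reactant at its lowest located minimum at ωB97M-V/def2-TZVP//B3LYP-D3(BJ)/def2-SVP in the gas phase.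

The level of theory is the remaining thing to vary. Keeping the structures of the saddle point and of the minima on both sides as B3LYP-D3(BJ)/def2-SVP gave them, the barrier in electronic energy above the reactant at its lowest located minimum in the gas phase is 24.9 kcal/mol at B3LYP-D3(BJ)/def2-SVP, 30.7 kcal/mol at ωB97X-D/6-311+G(d,p), 30.7 kcal/mol at ωB97X-D/def2-SVP and 31.9 kcal/mol at ωB97M-V/def2-TZVP. Set against B3LYP-D3(BJ)/def2-SVP, ωB97X-D/def2-SVP//B3LYP-D3(BJ)/def2-SVP raises the barrier, counted from the reactant at its lowest located minimum, by 5.8 kcal/mol, both in electronic energy in the gas phase. Likewise, set against B3LYP-D3(BJ)/def2-SVP, ωB97X-D/6-311+G(d,p)//B3LYP-D3(BJ)/def2-SVP raises the barrier, counted from the reactant at its lowest located minimum, by 5.8 kcal/mol, both in electronic energy in the gas phase.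

Where does the step lead? The path ends with a reaction energy of -0.1 kcal/mol in electronic energy between the minima at the two ends of the path at ωB97M-V/def2-TZVP//B3LYP-D3(BJ)/def2-SVP in the gas phase. The geometry's own level shows a reaction energy of -1.4 kcal/mol in electronic energy between the minima at the two ends of the path at B3LYP-D3(BJ)/def2-SVP in the gas phase. The separate molecules show a reaction energy of -0.2 kcal/mol in electronic energy between the separate, relaxed molecules of the two sides at ωB97M-V/def2-TZVP//B3LYP-D3(BJ)/def2-SVP in the gas phase. The blind forecast of -9.0 kcal/mol for the reaction energy in electronic energy between the separate, relaxed molecules of the two sides at ωB97M-V/def2-TZVP//B3LYP-D3(BJ)/def2-SVP in the gas phase was 8.8 kcal/mol too low.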